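Question: for the substitution `C[O-:2].c1ccc(C[CH2:6][Br:8])cc1>>C[O:2][CH2:6]Cc1ccccc1.[Br-:8]`, what does a reading of the structures alone lead one to say about the barrier, the lengths of the two changing bonds and the position of the transition state, and what does the calculation give on each point?

On seeing the structures, the forecaster thought of a bimolecular substitution in which the oxygen anion would approach C6 from the side opposite the bromine. The forecaster reasoned that the phenyl ring, standing one carbon away from C6, should lend the reacting carbon no direct support. It reasoned that a small anionic nucleophile and a good leaving group should keep the intrinsic cost down. The forecaster argued that the polar medium should stabilise the localised charge of the free anion, and that part of this stabilisation would be lost as the charge spreads at the saddle point. From this it expected the barrier to stand above what the gas phase would give, and it committed to one value. For the geometry, the forecaster pictured a forming bond that should still be much longer than in the product. It expected the breaking bond to be stretched beyond its length in the reactant. Weighing the exothermic character of the reaction against its sense of the bond displacements, the forecaster concluded that the transition state should be called central.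

Now the calculation, beginning with names. In what follows, partner A is `C[O-:2]`, which bears O2, and partner B is `[Br:8][CH2:6]Cc1ccccc1`, which bears C6 and Br8. As drawn, O2 carries the formal negative charge and a methyl group, while C6 is a methylene carbon joined to Br8 and to the benzylic methylene. One bond, O2-C6, forms, and one bond, C6-Br8, breaks. On the course of the reaction, the path runs in one stage.

The geometry comes next. For the new bond the optimised saddle point has O2-C6 measuring 2.35 Å at the transition state, against O2-C6 measuring 1.42 Å at the product end of the path. On this distance, the blind forecast of 2.05 Å for O2-C6 at the transition state was 0.30 Å too short. The bond to the leaving group starts with C6-Br8 measuring 2.00 Å at the reactant end of the path, and the saddle point shows C6-Br8 measuring 2.30 Å at the transition state. The forecast of 2.50 Å for C6-Br8 was 0.20 Å too long.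

How far have the two bonds come in electronic terms? A convention is needed here: by bond order is meant the Wiberg bond order in the IAO basis, by charge the IAO charge, at B3LYP-D3(BJ)/ma-def2-SVP (with p functions on hydrogen). The computed structure carries an O2-C6 bond order of 0.22 at the transition state and a C6-Br8 bond order of 0.62. Expressed as progress, O2-C6 has made 23% of its change in bond order, and C6-Br8 has made 33% of its change in bond order. For the pair, on average the two forming and breaking bonds stand at 28% of their change in bond order. The charges go along with this: O2 is found as O2 with a charge of -0.97 e at the reactant end of the path and O2 with a charge of -0.85 e at the transition state, and the leaving atom as Br8 with a charge of -0.17 e at the reactant end of the path and Br8 with a charge of -0.50 e at the transition state. Between the two molecules, partner A has given up 0.20 e of charge at the transition state. As to where the saddle point lies on the path, the blind forecast that the transition state would be central does not hold: this is an early transition state.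

The energies remain, and they need their convention: the level is PBE0-D3(BJ)/def2-TZVP//B3LYP-D3(BJ)/ma-def2-SVP (with p functions on hydrogen) in a conductor-like polarizable continuum model of acetonitrile and the energies are given in electronic energy, unless something else is named; a barrier is counted from the separated molecules; the geometries were optimised in that medium too. What does it cost to bring each partner into its shape at the saddle point? The analysis finds that the electronic distortion energy of partner A at B3LYP-D3(BJ)/ma-def2-SVP (with p functions on hydrogen) in a conductor-like polarizable continuum model of acetonitrile, 0.1 kcal/mol, is smaller than that of partner B, 9.3 kcal/mol. Set against this stands an electronic interaction energy of -5.8 kcal/mol between the two distorted partners at the transition state at B3LYP-D3(BJ)/ma-def2-SVP (with p functions on hydrogen) in a conductor-like polarizable continuum model of acetonitrile. The role of the medium can also be read from the calculation: going from the gas phase to a conductor-like polarizable continuum model of acetonitrile at B3LYP-D3(BJ)/ma-def2-SVP (with p functions on hydrogen), both on the geometries optimised in a conductor-like polarizable continuum model of acetonitrile, in electronic energy, raises the barrier, counted from the separated molecules, by 26.5 kcal/mol. For the reaction as a whole the result is a reaction energy of -55.6 kcal/mol in electronic energy between the separate, relaxed molecules of the two sides at PBE0-D3(BJ)/def2-TZVP//B3LYP-D3(BJ)/ma-def2-SVP (with p functions on hydrogen) in a conductor-like polarizable continuum model of acetonitrile. Across the functionals, the barrier in electronic energy above the separated molecules in a conductor-like polarizable continuum model of acetonitrile, always with the saddle point and the minima on both sides as optimised at B3LYP-D3(BJ)/ma-def2-SVP (with p functions on hydrogen), comes to 3.5 kcal/mol at B3LYP-D3(BJ)/ma-def2-SVP (with p functions on hydrogen), 0.4 kcal/mol at B3LYP-D3(BJ)/def2-TZVP, 3.4 kcal/mol at M06-2X/def2-TZVP, 4.8 kcal/mol at ωB97X-D/def2-TZVP and 2.2 kcal/mol at PBE0-D3(BJ)/def2-TZVP. Concerning the height of that barrier, the blind forecast of 17.0 kcal/mol for the barrier in electronic energy above the separated molecules at PBE0-D3(BJ)/def2-TZVP//B3LYP-D3(BJ)/ma-def2-SVP (with p functions on hydrogen) in a conductor-like polarizable continuum model of acetonitrile was 14.8 kcal/mol too high.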